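`CO/[CH:3]=[CH:1]/[CH:2]=[CH2:6].CS(=O)(=O)/[CH:8]=[CH:5]/C`

Student: How high is the barrier for this cycloaddition, and what does each level of theory give for it?

Tutor: Begin with the bonds. Two new bonds have to close: C6-C8 forms and C3-C5 forms. You can read them off the labelled reaction, `CO/[CH:3]=[CH:1]/[CH:2]=[CH2:6].CS(=O)(=O)/[CH:8]=[CH:5]/C>>CO[C@@H:3]1[CH:1]=[CH:2][CH2:6][C@H:8](S(C)(=O)=O)[C@H:5]1C`. The diene is `CO/[CH:3]=[CH:1]/[CH:2]=[CH2:6]`; C3 carries the methoxy group and C6 is the methylene end. The other partner is `CS(=O)(=O)/[CH:8]=[CH:5]/C`, where C8 bears the methylsulfonyl group and C5 a methyl group. Inside the diene, C6-C2 drops to a single bond, C1-C3 drops to a single bond, and C2-C1 rises to a double bond. In the sulfone partner, C8-C5 drops to a single bond. The product `CO[C@@H]1C=CC[C@H](S(C)(=O)=O)[C@H]1C` is a cyclohexene.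

At the saddle point the reacting atoms form a ring of six atoms, and its shape is endo. The saddle point and the minima on both sides were optimised at B3LYP-D3(BJ)/def2-SVP in the gas phase; each other level is a single point on those geometries.

Now your question needs an energy, and an energy needs a convention: what follows is electronic energy at B3LYP-D3(BJ)/def2-SVP in the gas phase wherever nothing else is named, with each barrier counted from the separated molecules. How high is the climb at the geometry's own level? The optimisation yields a barrier in electronic energy above the separated molecules at B3LYP-D3(BJ)/def2-SVP in the gas phase that comes to 9.8 kcal/mol. What lies on the product side? There the calculation finds a reaction energy in electronic energy between the separate, relaxed molecules of the two sides at B3LYP-D3(BJ)/def2-SVP in the gas phase that comes to -41.9 kcal/mol.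

What does the next level in line make of the same step? The single points come out with a barrier in electronic energy above the separated molecules at PBE0-D3(BJ)/def2-TZVP//B3LYP-D3(BJ)/def2-SVP in the gas phase that comes to 14.8 kcal/mol. As a shift, set against B3LYP-D3(BJ)/def2-SVP, PBE0-D3(BJ)/def2-TZVP//B3LYP-D3(BJ)/def2-SVP raises the barrier, counted from the separated molecules, by 4.9 kcal/mol, both in electronic energy in the gas phase. For the products this level has a reaction energy in electronic energy between the separate, relaxed molecules of the two sides at PBE0-D3(BJ)/def2-TZVP//B3LYP-D3(BJ)/def2-SVP in the gas phase that comes to -42.0 kcal/mol.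

One level remains. Its single points give a barrier in electronic energy above the separated molecules at ωB97X-D/def2-TZVP//B3LYP-D3(BJ)/def2-SVP in the gas phase that comes to 21.8 kcal/mol, and beside it stands a reaction energy in electronic energy between the separate, relaxed molecules of the two sides at ωB97X-D/def2-TZVP//B3LYP-D3(BJ)/def2-SVP in the gas phase that comes to -39.0 kcal/mol. Here, set against B3LYP-D3(BJ)/def2-SVP, ωB97X-D/def2-TZVP//B3LYP-D3(BJ)/def2-SVP raises the barrier, counted from the separated molecules, by 12.0 kcal/mol, both in electronic energy in the gas phase.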